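I start from the drawing: `C/[N:1]=[N+:7](\C)[N-:4]C(=O)C(F)(F)F.CC(C)[C:2]#[CH:5]>>CC(C)[C:2]1=[CH:5][N:1](C)[N:7](C)[N:4]1C(=O)C(F)(F)F`. The forecaster judged the two ends of the nitrogen chain to be very different. As drawn, from left to right, this step is a 1,3-dipolar cycloaddition of an azimine to an alkyne. Partner A is `C/[N:1]=[N+:7](\C)[N-:4]C(=O)C(F)(F)F`, which bears N1, N4 and N7, and partner B is `[CH:5]#[C:2]C(C)C`, which bears C2 and C5.

I read the chain atom by atom. N1 carries a methyl group and is doubly bonded to N7. N7 carries the second methyl group and the formal positive charge. N4 carries the formal negative charge and the trifluoroacetyl group. I turn to the alkyne. C2 carries the isopropyl group. C5 carries only hydrogen. Now I commit to the changes as drawn. N1-C5 and N4-C2 are the new bonds. N1-N7 drops to a single bond. C5-C2 drops to a double bond. The product has a five-membered ring of N1, N7, N4, C2 and C5.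

Next comes the forecaster's reasoning, one step at a time. The forecaster reasoned that N4 would be the poorer nucleophile, since its negative charge would be delocalized into the carbonyl. It also expected N4 to have the harder task in reaching C2, the carbon with the isopropyl group. N1 should attack the terminal carbon C5 more easily. The forecaster concluded that N1-C5 should be the shorter bond at the transition state and that N4-C2 should be noticeably longer. It pictured both forming bonds as still stretched beyond their final lengths. The forecaster concluded that such lengths would place the transition state at a central point of the path.

The barrier came next in its reasoning. The forecaster argued that the trifluoroacetyl group would stabilize the nitrogen chain and make engaging it costly. It expected no help from the alkyne, which it thought unactivated. It reasoned that the ring closure would release much energy and would keep the climb in check.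

I leave the forecast now and go to the calculation. The path has a single stage. I begin with the geometry of the saddle point. The calculation finds N1-C5 at 2.06 Å at the transition state. The forecast of 2.15 Å for N1-C5 came out 0.09 Å too long, which counts as a hit. Now the second new bond. The optimised structure has N4-C2 at 2.29 Å. The forecast of 2.40 Å for N4-C2 came out 0.11 Å too long, which counts as a hit. The path then ends with N1-C5 at 1.40 Å at the product end of the path and N4-C2 at 1.45 Å.

I want the electrons next. The bond orders are of Wiberg's kind, in the IAO basis and the charges are IAO charges, at B3LYP-D3(BJ)/def2-SVP. The two new bonds show an N1-C5 bond order of 0.38 at the transition state and an N4-C2 bond order of 0.25. The bonds of the partners themselves stand at an N1-N7 bond order of 1.34, a C5-C2 bond order of 2.47 and an N7-N4 bond order of 1.22. How much of the change is made at the saddle point? N1-C5 has covered 34% of the way to its product bond order, and N4-C2 has covered 26% of the way to its product bond order. The two forming bonds have made 30% of their change in bond order on average. The blind forecast that the transition state would be central does not hold: this is an early transition state.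

Which way does charge go? I take the frontier orbitals for that question. The gap from the HOMO of partner B to the LUMO of partner A at B3LYP-D3(BJ)/def2-SVP, 5.0 eV, is smaller than the gap from the HOMO of partner A to the LUMO of partner B at B3LYP-D3(BJ)/def2-SVP, 8.0 eV. Partner B has given up 0.05 e of charge at the transition state, and partner A has taken up 0.05 e of charge at the transition state.

Now the energy. Energies are given in enthalpy at ωB97M-V/def2-TZVP//B3LYP-D3(BJ)/def2-SVP in the gas phase, unless something else is named, and a barrier is counted from the separated molecules. From end to end, the step has a -60.0 kcal/mol reaction energy in enthalpy between the separate, relaxed molecules of the two sides at ωB97M-V/def2-TZVP//B3LYP-D3(BJ)/def2-SVP in the gas phase. I split the climb into its parts. The electronic distortion energy of partner B at B3LYP-D3(BJ)/def2-SVP in the gas phase, 9.9 kcal/mol, is smaller than that of partner A, 11.6 kcal/mol. The 11.6 kcal/mol of electronic energy to distort partner A, the 9.9 kcal/mol of electronic energy to distort partner B and the electronic interaction energy of -17.1 kcal/mol between them add up to the barrier of 4.4 kcal/mol in electronic energy above the separated molecules at B3LYP-D3(BJ)/def2-SVP in the gas phase. For the climb itself, the calculation gives a barrier in enthalpy above the separated molecules at ωB97M-V/def2-TZVP//B3LYP-D3(BJ)/def2-SVP in the gas phase that comes to 11.8 kcal/mol. The blind forecast of 19.0 kcal/mol for the barrier in enthalpy above the separated molecules at ωB97M-V/def2-TZVP//B3LYP-D3(BJ)/def2-SVP in the gas phase came out 7.2 kcal/mol too high.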